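At the reactant end of the path, two neutral molecules stand as a complex: the sulfoxide `CC[S@](=O)c1ccoc1` and the peracid `O=C(OO)C1CC1`. The reaction as drawn, with labels on the reacting atoms, is `CC[S@:2](=O)c1ccoc1.C1CC1[C:6](=[O:1])[O:8][OH:5]>>CC[S:2](=O)(c1ccoc1)=[O:5].C1CC1[C:6]([OH:1])=[O:8]`.

As drawn, from left to right, this step is an oxidation of a sulfoxide to a sulfone by a peracid. The barrier is computed for the neutral sulfoxide and the neutral peracid in the gas phase, so it gives no rate, and this step alone does not show how a sulfoxide compares with its sulfide.

The structures come next. The sulfoxide carries an ethyl group and a five-membered ring with one oxygen atom in it, and the peracid carries a three-membered carbon ring. The sulfur atom, S2, holds the ethyl group, that five-membered ring and one oxygen atom. In the peracid, C6 holds the three-membered ring, a double bond to O1 and a single bond to O8. O8 is bonded to O5, and O5 holds H5.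

On the product side, S2 is bonded to a second oxygen atom, O5, and the former H5 is bonded to O1. So O5 passes from the peracid to S2, and H5 passes from O5 to O1. Two bonds form, S2-O5 and H5-O1. Two break, O5-H5 and O5-O8. In the same step, C6-O1 drops to a single bond and O8-C6 rises to a double bond. Three matters stay open for the calculation: the place of the transition state on the path, its height, and the sequence of the bond changes.

Throughout, the bond orders are of Wiberg's kind, in the IAO basis. Unless the sentence names something else, read every energy as electronic energy at B3LYP-D3(BJ)/def2-SVP in the gas phase and every barrier as measured from the complex of the two partners.

The atoms to watch are S2, O5, O8, H5 and O1. 1% into the stretch of the path in which the bonds change, the electronic energy at B3LYP-D3(BJ)/def2-SVP in the gas phase stands at 6.6 kcal/mol above the complex of the two partners; S2-O5 is 2.46 Å long (bond order 0.07), H5-O1 is 1.75 Å long (0.10), O5-H5 is 0.99 Å long (0.74), O5-O8 is 1.46 Å long (0.90).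

Where does the transition state lie? The transition state comes at 38% of the stretch of the path in which the bonds change. How high does it stand? The calculation gives a 12.7 kcal/mol barrier above the complex of the two partners, in electronic energy at B3LYP-D3(BJ)/def2-SVP in the gas phase. Beside it stands a 21.4 kcal/mol barrier above the complex of the two partners, in electronic energy at ωB97M-V/def2-TZVP//B3LYP-D3(BJ)/def2-SVP in the gas phase.

How far have the four bonds gone at that saddle point? At the transition state the four forming and breaking bonds stand, on average, at 23% of their change in bond order; under 40% counts as early and over 60% as late, so it is early; the per cent of the stretch measures something else, the place on the way. Which has come further there, S2-O5 or O5-O8? O5-O8 is further along than S2-O5 at the transition state.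

The sequence is the next matter. Do the four bonds change together or one after the other? Along the path O5-O8 changes before S2-O5, and along the path H5-O1 lags behind S2-O5. Along the path H5-O1 and O5-H5 change together. The path runs in one stage.

Turn now to H5, O1 and O8, and keep S2 and O5 in view. 74% into the stretch of the path in which the bonds change, the electronic energy at B3LYP-D3(BJ)/def2-SVP in the gas phase stands at 3.3 kcal/mol above the complex of the two partners; S2-O5 is 1.79 Å long (bond order 0.68), H5-O1 is 1.56 Å long (0.24), O5-H5 is 1.08 Å long (0.62), O5-O8 is 2.14 Å long (0.16). The path goes on beyond the point at 74% of that stretch: the energy there is still 66.6 kcal/mol above the minimum at the product end of the path. The step has a reaction energy of -63.3 kcal/mol between the minima at the two ends of the path, in electronic energy at B3LYP-D3(BJ)/def2-SVP in the gas phase. A basis as small as def2-SVP describes oxidised sulfur poorly. With the geometries unchanged, a better level, ωB97M-V/def2-TZVP, gives this step a reaction energy of -77.9 kcal/mol.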